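Groups as drawn in `N[c:9]1[c:7](O)[cH:4][cH:2][nH:1]1>>N[C:9]12[C:7](O)=[CH:4][CH:2]1[NH:1]2`: an amino group on C9, a hydroxyl group on its neighbour C7, and on the other side of C9 the ring nitrogen N1, which carries a hydrogen.

A carbon-carbon bond forms, an aromatic carbon-carbon bond becomes a double bond, two aromatic carbon-carbon bonds become single bonds and two aromatic carbon-nitrogen bonds become single bonds: this step and the other members of its class, steps that start from one molecule, taken from two public data sets and computed anew, share this pattern of bonds. In the steps of one class the same bonds change and the same ones share an atom; the members have at most 9 non-hydrogen atoms.

The reactant is a pyrrole, a five-membered ring that runs N1, C9, C7, C4, C2 and back to N1. C4 and C2 carry one hydrogen each, so the two carbons with groups on them stand side by side, and the two with only hydrogen stand side by side opposite them. Both sides of the arrow are neutral isomers, with no formal charge drawn. C9 and C2 are both bonded to N1 and have no bond to each other in the reactant. C9-C2 forms, joining the carbon with the amino group to a carbon with only a hydrogen. C9-C7 drops to a single bond. C7-C4 rises to a double bond. C2-C4 drops to a single bond, and N1-C2 and N1-C9 drop to single bonds. No bond on the list breaks. The product is bicyclic: the new bond closes a three-membered ring of N1, C2 and C9 and a four-membered ring of C9, C7, C4 and C2, and the two rings share C9-C2. C9 now bears the amino group, N1, C7 and C2, with no hydrogen. C2 bears a hydrogen, N1, C4 and C9. C7 bears the hydroxyl group on the new double bond to C4.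

B3LYP-D3(BJ)/def2-SVP for energies, geometries and harmonic frequencies alike, an ideal gas at 298.15 K and 1 atm; in this class one molecule passes through the saddle point, and barriers count from the minimum at the reactant end of the path. To the electronic barrier are added the changes in zero-point energy and thermal enthalpy and the entropy term, which is minus the temperature times the change in entropy. -2.2 kcal/mol: that is the correction of this step, whose barrier is 94.8 kcal/mol in electronic energy and 92.6 kcal/mol in free energy. Over 58 counted steps of the class: a median correction of -1.8 kcal/mol, -2.8 kcal/mol to -0.9 kcal/mol for four in five; this step's correction lies inside that range. For a further step of the class: its electronic barrier less 1.8 kcal/mol, margin 1.0 kcal/mol: enough in at least four of five counted steps. The rule's answer for this step is 93.0 kcal/mol, the calculated barrier 92.6 kcal/mol; they part by 0.4 kcal/mol: inside the margin.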